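Which bonds change in the step `CO[C:3]([O:8][CH2:6][C:2](c1cccnc1)=[CH2:1])=[S:5]>>CO[C:3](=[O:8])[S:5][CH2:1][C:2](c1cccnc1)=[CH2:6]`, and how high is its barrier?

In the reactant `[CH2:1]=[C:2]([CH2:6][O:8][C:3](=[S:5])OC)c1cccnc1`, C3 is a thiocarbonyl carbon: it carries a methoxy group, the doubly bonded sulfur S5 and the singly bonded oxygen O8. O8 links C3 to the methylene carbon C6. C6 is bonded to C2, and C2 bears a pyridine ring, attached through a carbon meta to the ring nitrogen, and a double bond to the terminal methylene carbon C1.

The step drawn here, read from left to right, is a concerted [3,3] rearrangement of an O-allylic thiono compound to the S-allylic thiolo compound.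

The six reacting atoms lie in the chain S5, C3, O8, C6, C2, C1. S5-C1 forms and O8-C6 breaks. C3-O8 rises to a double bond and S5-C3 drops to a single bond; at the far end of the chain, C6-C2 rises to a double bond and C2-C1 drops to a single bond. At the saddle point these six atoms form a ring, chair in shape. In the product `[CH2:6]=[C:2]([CH2:1][S:5][C:3](=[O:8])OC)c1cccnc1`, C3 bears the carbonyl oxygen O8, the methoxy group and S5; S5 bears the methylene carbon C1, and C6 is the new terminal methylene carbon on C2.

B3LYP-D3(BJ)/def2-SVP for energies, geometries and harmonic frequencies alike, an ideal gas at 298.15 K and 1 atm; in this class one molecule passes through the saddle point, and barriers count from the reactant at its lowest located minimum. The Gibbs free energy of activation is the electronic barrier plus the changes in zero-point energy and thermal enthalpy, plus the entropy term, which is minus the temperature times the change in entropy. This step's barrier is 26.4 kcal/mol in electronic energy and 24.8 kcal/mol in free energy: a correction of -1.6 kcal/mol. The class is counted over 236 steps: their median correction is -0.9 kcal/mol, and four in five of them fall between -1.6 kcal/mol and -0.1 kcal/mol; the step told here lies at the lower end of that range. For a further step of the class: its electronic barrier less 0.9 kcal/mol, margin 0.8 kcal/mol: enough in at least four of five counted steps. Here: 26.4 kcal/mol less 0.9 kcal/mol leaves 25.5 kcal/mol, against 24.8 kcal/mol computed: 0.7 kcal/mol apart, inside the margin.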